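In `C/[N+:3]([CH2-:9])=[CH:7]/C#N.CC(C)(C)[CH:5]=[CH2:6]>>CC(C)(C)[C@H:5]1[C@@H:7](C#N)[N:3](C)[CH2:9][CH2:6]1` the bonds I have to make are C7-C5 and C9-C6, both between carbons, and C5-C6 drops to a single bond. Nothing on the drawing breaks outright.

As drawn, from left to right, this step is a 1,3-dipolar cycloaddition of an azomethine ylide to an alkene.

I take the partners one at a time, the way I would read them off a reaction scheme. The ylide `[CH2-:9]/[N+:3](C)=[CH:7]\C#N` has three atoms at its reacting core: C9, N3 and C7, in that order along the chain. C9 is a methylene end with two hydrogens, and it carries the formal negative charge. N3 carries the formal positive charge and a methyl group, and as drawn it is doubly bonded to C7. C7 has one hydrogen and the cyano group. The two carbon ends of the ylide are therefore different: one has hydrogens alone, the other has a cyano group attached.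

The alkene `[CH2:6]=[CH:5]C(C)(C)C` is also different at its two ends. C6 is the terminal carbon, with two hydrogens. C5 has one hydrogen and the tert-butyl group, whose quaternary carbon stands directly on C5.

The pairing in the drawing is the cyano-bearing C7 with the tert-butyl-bearing C5, and the methylene C9 with the terminal C6. The two carbons with substituents therefore become neighbours. The product `C[N:3]1[CH2:9][CH2:6][C@@H:5](C(C)(C)C)[C@H:7]1C#N` is a saturated five-membered ring, and going round it I meet N3, C7, C5, C6 and C9. The nitrogen is now neutral, has three single bonds and still holds its methyl group. The formal charges of the ylide are gone. C5 and C7 are drawn as stereocentres, with the tert-butyl group on C5 and the cyano group on C7, and C6 and C9 are the two ring methylenes. The cyano group and the tert-butyl group stand unchanged on both sides of the arrow, so neither is a site of reaction.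

The path here runs through a saddle point of exo shape. How far have C7-C5 and C9-C6 come when the path crosses it, and where does that place this step among others of its kind?

How far a bond has come means the share that it has made of its change in Wiberg bond order between the path's two ends; energies are electronic, at B3LYP-D3(BJ)/def2-SVP, in the gas phase, counted from the complex of the two partners. 8.2 kcal/mol up to the saddle point, -48.6 kcal/mol from end to end of the path. At the saddle point C7-C5 measures 2.66 Å (bond order 0.23) and C9-C6 measures 2.23 Å (bond order 0.35). The 258 steps of its class, computed alike, have a median of 27% for how far the two forming bonds have come at the saddle point, and eight of ten lie between 20% and 30%; here it is 29% on the mean: this step lies at the upper edge of that span, within a point of its end. Halved at the median of their reaction energies, -43.0 kcal/mol, these steps show a median of 26% at the saddle points of the more downhill half and of 27% in the other half: within a point of each other: in this class the two halves do not part; this step is of the more downhill half. Three classes computed alike, in the order of their median reaction energies, each with that median and with the median of how far the bonds have come at its saddle points: this step's class, 258 steps: -43.0 kcal/mol, 27%; a propargyl Claisen-type [3,3]-sigmatropic rearrangement to an allene, 120 steps: -24.9 kcal/mol, 38%; a loss of carbon monoxide from a pyrrole-2,3-dione to an imidoylketene, 49 steps: +39.7 kcal/mol, 75%. In this step's class the bonds have come within 7 points of the class's median in eight of ten or more of the steps: so much to allow for on a next step of the class. At the more reliable ωB97M-V/def2-TZVP the median reaction energy for this step's class would be about -52 kcal/mol in place of -43.0 kcal/mol. At ωB97M-V/def2-TZVP the median reaction energy for the loss of carbon monoxide from a pyrrole-2,3-dione to an imidoylketene would be about +31 kcal/mol in place of +39.7 kcal/mol.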